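`CC(=O)/[CH:2]=[N+:9](/C)[O-:8].C[C:4](C)=[CH:7]C(F)(F)F`

What happens to the barrier of this cycloaddition if the trifluoromethyl group on C7 is replaced by a nitro group?

Let us take it slowly and begin with the drawings. The trifluoromethyl member is `CC(=O)/[CH:2]=[N+:9](/C)[O-:8].C[C:4](C)=[CH:7]C(F)(F)F>>CC(=O)[C@@H:2]1[N:9](C)[O:8][C@@H:7](C(F)(F)F)[C:4]1(C)C`, and the nitro member is `CC(=O)/[CH:2]=[N+:9](/C)[O-:8].C[C:4](C)=[CH:7][N+](=O)[O-]>>CC(=O)[C@H:2]1[N:9](C)[O:8][C@H:7]([N+](=O)[O-])[C:4]1(C)C`. On the dipole, C2 carries an acetyl group and a hydrogen, while N9 carries a methyl group and O8. On the alkene, C4 carries two methyl groups, and C7 carries a hydrogen and the group you are changing. Two bonds form, C2-C4 and O8-C7, and a five-membered ring closes. The change sits directly on an atom that gains a bond.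

Before any number, consider what a forecaster expected from the structures alone. The forecaster reasoned that the acetyl group on C2 would draw density from the dipole, so that the alkene would act as the donor. The nitro group was thought to deplete that donor and to polarize the alkene against the two bonds drawn here. The forecaster argued that the trifluoromethyl group would withdraw only inductively and would leave the polarization to the two methyl groups on C4. The forecaster expected the trifluoromethyl member to have the lower barrier. The forecaster also guessed a size for the gap.

Now the energies. Here the level is ωB97M-V/def2-TZVP//B3LYP-D3(BJ)/def2-SVP in the gas phase, energies are told in electronic energy and a barrier is measured from the separated molecules, save where something else is named. The blind forecast that the trifluoromethyl member would have the lower barrier does not hold: the barrier in electronic energy above the separated molecules at ωB97M-V/def2-TZVP//B3LYP-D3(BJ)/def2-SVP in the gas phase for the nitro member, 16.2 kcal/mol, is lower than that for the trifluoromethyl member, 17.8 kcal/mol. Stated from one member to the other, the barrier in electronic energy above the separated molecules at ωB97M-V/def2-TZVP//B3LYP-D3(BJ)/def2-SVP in the gas phase of the nitro member lies 1.6 kcal/mol below that of the trifluoromethyl member. As for the size of that gap, the blind forecast of 3.0 kcal/mol for the gap by which the trifluoromethyl member would lie below the other, both barriers taken in electronic energy above the separated molecules at ωB97M-V/def2-TZVP//B3LYP-D3(BJ)/def2-SVP in the gas phase, came out 4.6 kcal/mol too large.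

Next, let us look inside the transition states. Charges are IAO charges and bond orders are Wiberg bond orders in the IAO basis, at B3LYP-D3(BJ)/def2-SVP. The transition state is central in both members. Each is endo, with the acetyl carbonyl group s-trans to the reacting C2-N9 double bond, and its reacting atoms form a ring of five.

The group stands on C7. The bond to ask about is therefore O8-C7, beside its partner C2-C4. C2-C4 and O8-C7 are about equally far along at the transition state of the trifluoromethyl member. How evenly do the two forming bonds change in each member? The synchronicity at the transition state of the trifluoromethyl member, 0.98, is larger than that at the transition state of the nitro member, 0.88. And the atom that carries the group? The charge on C7 at the transition state of the trifluoromethyl member, -0.13 e, is more negative than that at the transition state of the nitro member, -0.04 e. For the remaining measures, the two members are about the same in the mean share of their change in bond order that the two forming bonds have made, the charge on C2, the charge on O8 and the charge on C4, all at the transition state.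

Where does the step end? The reaction energy in electronic energy between the separate, relaxed molecules of the two sides at ωB97M-V/def2-TZVP//B3LYP-D3(BJ)/def2-SVP in the gas phase for the nitro member, -35.3 kcal/mol, is lower than that for the trifluoromethyl member, -30.3 kcal/mol.

Finally, the barrier in electronic energy above the separated molecules at B3LYP-D3(BJ)/def2-SVP in the gas phase for the trifluoromethyl member, 11.6 kcal/mol, and that for the nitro member, 11.2 kcal/mol, are about the same.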